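Start with what the drawings fix. The cyclic nitrone `C[C:8]1=[N+:3]([O-:5])CCC1` carries a methyl group on C8, and O5 sits on N3 in a five-membered ring. Which partner meets it? In one reaction it is `[CH:1]#[C:2]COC(=O)OC`, and in the other it is `[CH:1]#[C:2]Cc1ccoc1`. In both alkynes C1 is the terminal carbon, and C2 bears a methylene. Drawn in full, the two reactions are `C[C:8]1=[N+:3]([O-:5])CCC1.COC(=O)OC[C:2]#[CH:1]>>COC(=O)OC[C:2]1=[CH:1][C@:8]2(C)CCC[N:3]2[O:5]1` and `C[C:8]1=[N+:3]([O-:5])CCC1.c1cc(C[C:2]#[CH:1])co1>>C[C@@:8]12CCC[N:3]1[O:5][C:2](Cc1ccoc1)=[CH:1]2`. C8-C1 and O5-C2 form, and a new five-membered ring closes. Where, then, is the change? The methoxycarbonyloxy or 3-furyl group stands on that methylene, one atom away from C2, and touches no reacting atom.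

The drawings alone fix no barrier, so what should such a remote change do? The forecaster reasoned that the methylene would prevent either group from conjugating with the triple bond. The forecaster argued that the nitrone would be the electron-rich partner, and that a more electron-poor alkyne would give a lower barrier. The forecaster expected the oxygen on the methylene to pull electrons away by induction. The 3-furyl group should leave the alkyne essentially unactivated. The effect would have to pass through a saturated carbon, and that should limit the gap. The forecaster expected the methoxycarbonyloxy member to have the lower barrier and guessed a size for the gap between the two.

The setting, unless another is named: electronic energy, ωB97M-V/def2-TZVP//B3LYP-D3(BJ)/def2-SVP, the gas phase, with a barrier measured from the separated molecules. Concerning the direction of the gap, the blind forecast that the methoxycarbonyloxy member would have the lower barrier holds: the barrier in electronic energy above the separated molecules at ωB97M-V/def2-TZVP//B3LYP-D3(BJ)/def2-SVP in the gas phase for the 3-furyl member, 12.6 kcal/mol, is higher than that for the methoxycarbonyloxy member, 10.5 kcal/mol. The blind forecast of 1.2 kcal/mol for the gap by which the methoxycarbonyloxy member would lie below the other, both barriers taken in electronic energy above the separated molecules at ωB97M-V/def2-TZVP//B3LYP-D3(BJ)/def2-SVP in the gas phase, came out 0.9 kcal/mol too small, which counts as a hit. Expressed from one member to the other, the barrier in electronic energy above the separated molecules at ωB97M-V/def2-TZVP//B3LYP-D3(BJ)/def2-SVP in the gas phase of the 3-furyl member lies 2.1 kcal/mol above that of the methoxycarbonyloxy member.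

A gap in energy still leaves the geometry open. The varied group stands next to C2. The bond to ask about is O5-C2, then C8-C1. The bond orders are of Wiberg's kind, in the IAO basis, at B3LYP-D3(BJ)/def2-SVP. How long is each bond at the transition state, how far has it come, and how evenly do the two change? The two members are about the same in the C8-C1 distance, the O5-C2 distance, the mean share of their change in bond order that the two forming bonds have made and the synchronicity, all at the transition state. And where on the path does that transition state stand? The transition state is early in both members.

Where does the step end? The reaction energy in electronic energy between the separate, relaxed molecules of the two sides at ωB97M-V/def2-TZVP//B3LYP-D3(BJ)/def2-SVP in the gas phase for the methoxycarbonyloxy member, -50.5 kcal/mol, and that for the 3-furyl member, -50.0 kcal/mol, are about the same.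

One check remains: what do the barriers look like at the level used for the geometries? The barrier in electronic energy above the separated molecules at B3LYP-D3(BJ)/def2-SVP in the gas phase for the 3-furyl member, 7.2 kcal/mol, is higher than that for the methoxycarbonyloxy member, 5.9 kcal/mol.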